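`O=[N+]([O-])c1ccccc1[C:1]1=[CH:5][C:8](=[O:4])[C:7](=[O:10])[O:6]1`

The ortho-nitrophenyl group sits on C1, which also bears the ring oxygen O6, in the reaction `O=[N+]([O-])c1ccccc1[C:1]1=[CH:5][C:8](=[O:4])[C:7](=[O:10])[O:6]1>>O=[N+]([O-])c1ccccc1[C:1]([CH:5]=[C:8]=[O:4])=[O:6].[C-:7]#[O+:10]`. As drawn, from left to right, this step is a loss of carbon monoxide from a furan-2,3-dione to an alpha-oxoketene. The reactant's five-membered ring holds C1, C5, C8, C7 and O6, with four carbons and one oxygen. C1 is doubly bonded to C5, and C5 carries one hydrogen. C8, the ring carbon next to C5, is a ketone carbon with O4 as its oxygen. C7 lies between C8 and O6 and carries O10, and O6, C7 and O10 make up an ester group within the ring, directly joined to the ketone carbon. The nitro group stands on the arene carbon neighbouring the one that holds C1, and it is bonded to no reacting atom. Two bonds break, O6-C7 and C7-C8, and C7 is the atom common to both. C7 departs with O10 as carbon monoxide, and C7-O10 rises to a triple bond. O6-C1 rises to a double bond, and C1 is a ketone carbon in the product, bound to the aryl group and to C5. C5-C1 drops to a single bond. C8-C5 rises to a double bond, and in the product C8 is the ketene carbon, doubly bonded to C5 and to O4. As its zero a barrier has the reactant at its lowest located minimum; the geometries are those optimised in the gas phase, and a solvent model enters by single-point energies on them; the barriers told here are electronic energies, all at B3LYP-D3(BJ)/def2-SVP. In the gas phase this step's barrier is 26.4 kcal/mol; in a conductor-like polarizable continuum model of acetonitrile it is 29.6 kcal/mol: the change of medium shifts the barrier by +3.2 kcal/mol. With 368 steps of this class counted, the barrier shifts by a median of +3.1 kcal/mol, in eight of ten steps by +1.8 kcal/mol to +3.7 kcal/mol; this step belongs to those counted and lies within that span. With a further step of the class in view, its barrier in the gas phase plus 3.1 kcal/mol stands for the one in the conductor-like model of acetonitrile; the margin on that is 1.3 kcal/mol, the farthest that the span runs from its median; such a margin leaves the continuum model's own error aside. With this step's own numbers the rule reads 26.4 kcal/mol plus 3.1 kcal/mol, or 29.5 kcal/mol; computed in the conductor-like model of acetonitrile, the barrier is 29.6 kcal/mol, a distance of 0.1 kcal/mol, inside the margin; the barrier in the gas phase, left as it is, lies 3.2 kcal/mol from the value computed in the conductor-like model of acetonitrile.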